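Let us begin with what we can read off the drawings on the board. One partner is `C[c:4]1o[c:1](C)[cH:8][cH:7]1`, a furan that carries a methyl group on each of C1 and C4. The other is `c1coc(C[CH:5]=[O:2])n1`, whose carbonyl carbon C5 bears a hydrogen and a methylene group, and that methylene group leads on to an oxazole ring. Neither the methyl groups nor the oxazole ring take part in the bond changes as drawn, but they sit right beside the reacting atoms: the methyl groups on C1 and C4, the methylene group on C5.

Now we write the change itself: `C[c:4]1o[c:1](C)[cH:8][cH:7]1.c1coc(C[CH:5]=[O:2])n1>>C[C@:4]12O[C@:1](C)([CH:8]=[CH:7]1)[O:2][C@H:5]2Cc1ncco1`. Two bonds form, C4-C5 and C1-O2. In the drawing, C5-O2 drops to a single bond, C7-C8 rises to a double bond, and C4-C7 and C8-C1 each drop to a single bond. We can trace the bridges of the product on the board. C1 and C4 become the bridgehead atoms, each keeping its methyl group. The furan oxygen links them directly, C7 and C8 link them as an alkene, and C5 and O2 link them as the new pair. C5 now carries a hydrogen, the methylene group, O2 and C4.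

Where is the fork, then? Both paths make the same two bonds, and on each the reacting atoms form a ring of six atoms at the transition state. The paths go by two names, exo and endo. The exo path leads to `C[C@:1]12[CH:8]=[CH:7][C@:4](C)(O1)[C@H:5](Cc1ncco1)[O:2]2` and the endo path to `C[C@:1]12[CH:8]=[CH:7][C@:4](C)(O1)[C@@H:5](Cc1ncco1)[O:2]2`, and these two drawings differ in the configuration at C5 alone.

What would a forecaster say from the structures alone? The forecaster reasoned that the saturated methylene group on C5 would leave the endo path without its usual orbital help. The forecaster thought that the exo arrangement would let the oxazolylmethyl group lean away from the alkene bridge. The forecaster argued that the endo arrangement would press that group against the alkene and its hydrogens. The forecaster judged that dispersion contact between the oxazole and the furan would repay only part of that cost. The forecaster expected that the exo path would have the lower barrier. It guessed a size for the gap as well.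

Here the level is ωB97M-V/def2-TZVP//B3LYP-D3(BJ)/def2-SVP in the gas phase, energies are told in electronic energy and a barrier is measured from the separated molecules, save where something else is named. On the order of the two barriers, the blind forecast that the exo path would have the lower barrier does not hold: the barrier in electronic energy above the separated molecules at ωB97M-V/def2-TZVP//B3LYP-D3(BJ)/def2-SVP in the gas phase on the exo path, 20.7 kcal/mol, is higher than that on the endo path, 18.6 kcal/mol. The blind forecast of 1.5 kcal/mol for the gap by which the exo path would lie below the other, both barriers taken in electronic energy above the separated molecules at ωB97M-V/def2-TZVP//B3LYP-D3(BJ)/def2-SVP in the gas phase, came out 3.6 kcal/mol too large.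

Setting the two paths side by side, the barrier in electronic energy above the separated molecules at ωB97M-V/def2-TZVP//B3LYP-D3(BJ)/def2-SVP in the gas phase of the endo path lies 2.1 kcal/mol below that of the exo path. The endo path is favoured over the exo path, of the paths computed.

What about the two products? The reaction energy in electronic energy between the separate, relaxed molecules of the two sides at ωB97M-V/def2-TZVP//B3LYP-D3(BJ)/def2-SVP in the gas phase on the exo path, -3.9 kcal/mol, and that on the endo path, -4.6 kcal/mol, are about the same.

Now we go to the transition states themselves. By bond order is meant the Wiberg bond order in the IAO basis, at B3LYP-D3(BJ)/def2-SVP. Where do they stand along the way? The transition state is central in both paths. The two paths are about the same in the mean share of their change in bond order that the two forming bonds have made, the share of its change in bond order that C4-C5 has made, the share of its change in bond order that C1-O2 has made and the synchronicity, all at the transition state. Take the two forming bonds within one structure: C4-C5 is further along than C1-O2 at the exo transition state. Then the other path: at the endo transition state, C1-O2 is less advanced than C4-C5.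

Finally, the two barriers once again: the barrier in electronic energy above the separated molecules at B3LYP-D3(BJ)/def2-SVP in the gas phase on the exo path, 19.1 kcal/mol, is higher than that on the endo path, 16.9 kcal/mol.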